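`O=[c:5]1[o:4][n:2][c:3]([CH2:9]c2ccc(-c3ccccc3F)cc2)[o:1]1`

As drawn, the ring carbon C3 carries a methylene group, C9, and C9 in turn carries a benzene ring and two hydrogens: `O=[c:5]1[o:4][n:2][c:3]([CH2:9]c2ccc(-c3ccccc3F)cc2)[o:1]1>>O=[C:5]=[O:4].Fc1ccccc1-c1ccc([CH2:9][N:2]=[C:3]=[O:1])cc1`. The step drawn here, read from left to right, is a loss of carbon dioxide from a dioxazolone to an isocyanate (the Lossen type). The reactant, `O=[c:5]1[o:4][n:2][c:3]([CH2:9]c2ccc(-c3ccccc3F)cc2)[o:1]1`, contains a five-membered ring of two carbons, two oxygens and one nitrogen. Within that ring, C3 is double-bonded to N2 and single-bonded to O1; N2 is joined to O4, O4 to C5, and C5 to O1. An unlabelled oxygen stands on C5 as a carbonyl group. N2 carries nothing outside the ring. The benzene ring on C9 bears, para to C9, a second benzene ring, and that second ring has a fluorine ortho to the bond joining the two rings. On the product side stand two molecules. One is carbon dioxide, `O=[C:5]=[O:4]`, made up of C5, O4 and the unlabelled oxygen. The other is the isocyanate `[O:1]=[C:3]=[N:2][CH2:9]c1ccc(-c2ccccc2F)cc1`, which contains the chain C9, N2, C3, O1. The new bond is C9-N2: C9 passes from C3 to N2. Three bonds are gone: C9-C3, N2-O4 and C5-O1. C3-O1 rises to a double bond, and O4-C5 rises to a double bond. In the isocyanate, C3 has N2 and O1 as its two partners and carries no hydrogen or carbon substituent. Both levels are run on one set of geometries, from B3LYP-D3(BJ)/def2-SVP; a reaction energy is the difference between the separate, relaxed molecules of the two sides; all energies are electronic energies in the gas phase. This step's reaction energy reads -38.4 kcal/mol at B3LYP-D3(BJ)/def2-SVP and -35.2 kcal/mol at ωB97M-V/def2-TZVP: the reaction energy shifts by +3.2 kcal/mol. Among the 256 steps counted for this class, the shift has its median at +3.1 kcal/mol; +2.8 kcal/mol to +3.5 kcal/mol holds eight of ten; among those counted, this step lies inside that span. With a further step of this class in hand, the class's rule gives its reaction energy at ωB97M-V/def2-TZVP as the one at B3LYP-D3(BJ)/def2-SVP plus 3.1 kcal/mol, allowing 0.4 kcal/mol, that span's farthest reach from its median; such a margin covers the move from one level to the other and says nothing of the error left at the second. Applied to this step, the rule turns -38.4 kcal/mol into -35.3 kcal/mol (plus 3.1 kcal/mol); at ωB97M-V/def2-TZVP the calculation gives -35.2 kcal/mol, 0.1 kcal/mol away, inside the margin.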